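Notes to self on a forecast-versus-calculation check. What the forecaster could see: the two drawn reactants, the drawn product, the list of bonds that change, the method and the medium. What it could not see: any energy, any length, any bond order from the calculation.

The structures, to begin with. Partner A is `[cH:2]1[cH:7][cH:5]o[cH:8]1`, which bears C2, C5, C7 and C8, and partner B is `N#C/[CH:1]=[CH:3]/Cl`, which bears C1 and C3. The whole step with its labels is `o1[cH:5][cH:7][cH:2][cH:8]1.N#C/[CH:1]=[CH:3]/Cl>>N#C[C@H:1]1[C@@H:5]2O[C@@H:8]([CH:2]=[CH:7]2)[C@@H:3]1Cl`. Reading the drawing: C5 and C8 are the two ring carbons next to the oxygen, and C7 and C2 are the two carbons between them. On the other molecule C1 bears the cyano group and C3 bears the chlorine. C5-C1 forms and C8-C3 forms. C7-C2 rises to a double bond, while C5-C7, C2-C8 and C1-C3 each drop to a single bond. The oxygen ends up bridging C5 and C8 in the bicyclic product `N#C[C@@H]1[C@@H](Cl)[C@@H]2C=C[C@H]1O2`. The reacting atoms make a ring of six atoms at the transition state, and the path treated is the endo one.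

Now the forecaster's line of thought. The forecaster reasoned that the five-membered ring would have to give up its cyclic stabilisation as the new bonds form, so the barrier should come out above that of an open-chain diene. It thought that the cyano group would bring the barrier down somewhat, but that the penalty of the ring should outweigh this help. For the lengths, the forecaster argued that the cyano group would polarise the double bond of its molecule, so that the carbon remote from it should bond more tightly. It expected the chlorine to temper that preference but expected no reversal of it. The bond to the chlorine-bearing carbon was therefore expected to be the shorter of the two at the transition state, and the bond to the cyano-bearing carbon was expected to stay long. On the position of the transition state, the forecaster reasoned that the driving force would be small and that the ring would resist, so the new bonds should be partly developed, neither early nor late.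

On to the calculated geometry, one bond at a time. The optimised saddle point has C5-C1 at 2.26 Å at the transition state. Against that length, the forecast of 2.40 Å for C5-C1 is 0.14 Å longer than the calculated value and counts as a hit. The other new bond appears as C8-C3 at 1.99 Å. The forecast of 2.14 Å for C8-C3 is 0.15 Å longer than the calculated value and counts as a hit. For orientation, the product end of the path has C5-C1 at 1.58 Å at the product end of the path and C8-C3 at 1.56 Å. The saddle point carries a single imaginary frequency of 545i cm-1, and the path runs in one stage.

How far have the bonds come? A convention is needed here: charges are IAO charges and bond orders are Wiberg bond orders in the IAO basis, at B3LYP-D3(BJ)/def2-SVP. With it, C5-C1 has covered 38% of the way to its product bond order at the transition state, and C8-C3 has covered 54% of the way to its product bond order. As a mean, the two forming bonds have made 46% of their change in bond order on average. Concerning where the saddle point lies along the way, the blind forecast that the transition state would be central holds: this is a central transition state.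

The energies remain, and they need their own convention: unless something else is named, an energy here is an electronic energy at ωB97M-V/def2-TZVP on geometries from B3LYP-D3(BJ)/def2-SVP in the gas phase, and a barrier is counted from the separated molecules. The calculation finds a reaction energy in electronic energy between the separate, relaxed molecules of the two sides at ωB97M-V/def2-TZVP//B3LYP-D3(BJ)/def2-SVP in the gas phase that comes to -14.4 kcal/mol. The climb to the saddle point is a barrier in electronic energy above the separated molecules at ωB97M-V/def2-TZVP//B3LYP-D3(BJ)/def2-SVP in the gas phase that comes to 20.1 kcal/mol. For this number, the blind forecast of 22.0 kcal/mol for the barrier in electronic energy above the separated molecules at ωB97M-V/def2-TZVP//B3LYP-D3(BJ)/def2-SVP in the gas phase lies 1.9 kcal/mol over the calculated value and counts as a hit.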